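Question: for the step `O[C@H]1C[C@]2(C1)[NH:7][CH2:8]2>>O[C@H]1C[C@]2(C1)[NH2+:7][CH-:8]2`, in which H8 moves from C8 to N7 within one molecule, how high is the barrier, how long are the two changing bonds at the transition state, and where on the path does that transition state lie?

On seeing the structures, the forecaster thought of a hydrogen shift between two neighbouring atoms of a three-membered ring. The reactant `O[C@H]1C[C@]2([CH2:8][NH:7]2)C1` is a neutral molecule in which this ring shares one carbon with a four-membered ring that carries a hydroxyl group. In the product `O[C@H]1C[C@]2([CH-:8][NH2+:7]2)C1` the nitrogen bears two hydrogens and a formal positive charge, and the ring carbon next to it bears a formal negative charge. C8-H8 breaks and N7-H8 forms, and nothing else in the drawing changes.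

The forecaster reasoned that no outside acid or base takes part, so the hydrogen would have to cross directly from one atom to the other. It pictured a tight arrangement of three centres, and it expected H8 to bridge both atoms at once. Such a bridge should be costly, the forecaster argued, because the moving hydrogen would be properly bonded to neither atom and the overlap would be poor. The forecaster judged that the charge-separated product would have no surroundings to help it and that the small ring would offer no way to spread the negative charge. The four-membered ring and the hydroxyl group were thought to be remote from the reacting atoms, mistakenly in the case of the ring, whose shared carbon is bonded to both N7 and C8. From a product expected to lie high, the forecaster inferred that the transition state should look like the product. Both distances should then be those of partial bonds, the forecaster concluded, and it expected the distance to carbon to be the longer of the two. A very high barrier was expected.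

Now to the optimised structures, beginning with geometry. The bond to be given up starts as C8-H8 measuring 1.10 Å at the reactant end of the path. At the saddle point the calculation finds C8-H8 measuring 1.39 Å at the transition state. On this distance, the forecast of 1.40 Å for C8-H8 came out 0.01 Å too long, which counts as a hit. The bond to nitrogen is the next to ask about. The same structure has N7-H8 measuring 1.19 Å, and at the far side of the path the value is N7-H8 measuring 1.02 Å at the product end of the path. The blind forecast of 1.28 Å for N7-H8 at the transition state came out 0.09 Å too long, which counts as a hit.

Lengths say where the hydrogen sits; how the bonding is shared out is a separate question. A word on definitions is needed here: by bond order is meant the Wiberg bond order in the IAO basis, by charge the IAO charge, at B3LYP-D3(BJ)/def2-SVP. The saddle point carries a bond order of 0.51 for N7-H8 at the transition state and a bond order of 0.39 for C8-H8. Set against the two ends of the path, N7-H8 has made 56% of its change in bond order, and C8-H8 has made 59% of its change in bond order. For the pair as a whole, on average the two forming and breaking bonds stand at 58% of their change in bond order. Regarding the place of the saddle point on the path, the blind forecast that the transition state would be late does not hold: the transition state is central.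

The charges on the reacting atoms can be read at the same two points. The carbon starts as C8 with a charge of -0.18 e at the reactant end of the path and is found as C8 with a charge of -0.35 e at the transition state. The travelling hydrogen goes from H8 with a charge of 0.14 e at the reactant end of the path to H8 with a charge of 0.26 e at the transition state. As to the course of the path, the path has a single stage.

What remains is the energy. The convention is this: the level is ωB97M-V/def2-TZVP//B3LYP-D3(BJ)/def2-SVP in the gas phase and the energies are given in electronic energy, unless something else is named; a barrier is counted from the minimum at the reactant end of the path. The two minima are separated by a reaction energy in electronic energy between the minima at the two ends of the path at ωB97M-V/def2-TZVP//B3LYP-D3(BJ)/def2-SVP in the gas phase that comes to 49.5 kcal/mol. For the climb itself, two other functionals serve as a check on the same geometries. One of them yields a 66.3 kcal/mol barrier in electronic energy above the minimum at the reactant end of the path at B3LYP-D3(BJ)/def2-SVP in the gas phase. The other yields a 67.8 kcal/mol barrier in electronic energy above the minimum at the reactant end of the path at M06-2X/def2-TZVP//B3LYP-D3(BJ)/def2-SVP in the gas phase. The answer to the first part of the question is a 65.5 kcal/mol barrier in electronic energy above the minimum at the reactant end of the path at ωB97M-V/def2-TZVP//B3LYP-D3(BJ)/def2-SVP in the gas phase. Against that value, the blind forecast of 74.0 kcal/mol for the barrier in electronic energy above the minimum at the reactant end of the path at ωB97M-V/def2-TZVP//B3LYP-D3(BJ)/def2-SVP in the gas phase came out 8.5 kcal/mol too high.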